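Look at the groups around the reacting atoms in `CC[CH:4](CC)[C:7](=O)[N:5]=[N+:3]=[N-:9]>>CC[CH:4](CC)[N:5]=[C:7]=O.[N:3]#[N:9]`. C4 is a secondary carbon: it carries one hydrogen and two ethyl groups, and its remaining bond goes to C7. C7 is a carbonyl carbon, with a double bond to its oxygen and a single bond to N5. From N5 the azide chain runs on through N3 to N9, with a formal plus charge on N3 and a formal minus charge on N9.

As drawn, from left to right, this step is a Curtius rearrangement.

What do you have on each side? On the left stands one molecule, an acyl azide. On the right stand two: the isocyanate `CCC(CC)N=C=O` and dinitrogen `N#N`.

Which bonds have to change to get you there? Two bonds break, one forms, and two others change their order. Start at the azide chain. N5-N3 breaks, and this frees N3 and N9 as a molecule of their own. You can see that N3-N9, a double bond as drawn in the azide, is a triple bond as drawn in dinitrogen.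

Now turn to the carbon skeleton. What happens to C4? C4-C7 breaks, so the carbon bearing the two ethyl groups is cut from the carbonyl carbon. C4-N5 forms in the same step, and C7-N5 rises to a double bond. What is new in the product? C4 keeps its hydrogen and both ethyl groups and now bears N5, while C7 bears N5 and its oxygen, each through a double bond, and the formal charges are gone.

Electronic energies in the gas phase, barriers from the reactant at its lowest located minimum; both levels on geometries from B3LYP-D3(BJ)/def2-SVP.

From B3LYP/def2-SVP to B3LYP-D3(BJ)/def2-SVP this step's barrier goes from 33.3 kcal/mol to 33.4 kcal/mol: by +0.1 kcal/mol.

For that change the class's median is +0.3 kcal/mol over 203 steps computed alike; eight of ten lie between -0.2 kcal/mol and +0.6 kcal/mol; this step lies inside that span.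

Between B3LYP/def2-SVP and B3LYP-D3(BJ)/def2-SVP the class's median move is small, +0.3 kcal/mol: on a next step of this class computed alike it is the allowance that counts: 0.5 kcal/mol around the barrier at B3LYP/def2-SVP with the median added, as in eight of ten or more of these steps.

Held against this step: the sum, 33.6 kcal/mol, lies 0.2 kcal/mol from the barrier at B3LYP-D3(BJ)/def2-SVP, 33.4 kcal/mol: inside the allowance. This step's barrier is better taken from ωB97M-V/def2-TZVP, which on the same geometries gives 25.6 kcal/mol.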